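`CC[C:1](C(=O)OC)=[N+:6]=[N-:5].FC(F)(F)[C:4]#[CH:3]>>CC[C@:1]1(C(=O)OC)[N:6]=[N:5][C:4](C(F)(F)F)=[CH:3]1`

`C=C[C:1](C(=O)OC)=[N+:6]=[N-:5].FC(F)(F)[C:4]#[CH:3]>>C=C[C@@:1]1(C(=O)OC)[N:6]=[N:5][C:4](C(F)(F)F)=[CH:3]1`

The pair shown is made of two reactions of a single class: from left to right as drawn, a 1,3-dipolar cycloaddition of a diazo compound to an alkyne each time.

A single group separates the two structures: the ethyl member carries an ethyl group on C1 where the vinyl member carries a vinyl group. The left-hand side of each member holds two molecules. One is the diazo compound, in which C1 bears that group and a methyl ester group and is doubly bonded to N6, which is in turn doubly bonded to the terminal N5; N6 carries a formal positive charge and N5 a formal negative one. The other, in both members, is an alkyne with a hydrogen on C3 and a trifluoromethyl group on C4, these two carbons being joined by a triple bond. The right-hand side holds one molecule, built on a five-membered ring of C1, N6, N5, C4 and C3. In both members two bonds form, C1-C3 and N5-C4, and they close this ring. C1-N6 drops to a single bond and C3-C4 drops to a double bond. No bond breaks, and the formal charges on N6 and N5 are gone. The changed group sits directly on C1, an atom whose bonds change: on the left-hand side it stands on the diazo carbon, on the right-hand side on the ring carbon that holds the new bond C1-C3. The group's carbon attached to C1 is one end of a carbon-carbon double bond in the vinyl member and a methylene carbon in the ethyl member.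

Reaction energies are ranked with their signs, the more negative being the lower, and not ranked at 1.0 kcal/mol or less apart; neither kind of energy has structures of its own: structures and harmonic frequencies are those of B3LYP-D3(BJ)/def2-SVP; the reaction energies compared come from the single level B3LYP-D3(BJ)/def2-SVP, for the gas phase; a reaction energy is, for both members, the difference between the separate, relaxed molecules of the two sides, left-hand side subtracted from right-hand side; in the free energies the temperature is 298.15 K and each molecule is an ideal gas at 1 atm; where two molecules become one, the free motion of two is traded for vibration in one, and the entropy so lost puts the reaction energy in free energy above the electronic one.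

In electronic energy the ethyl member shows a reaction energy of -49.7 kcal/mol, the vinyl member one of -42.5 kcal/mol; the difference comes to 7.2 kcal/mol, and the lower value belongs to the ethyl member.

The ethyl member has a reaction energy of -32.9 kcal/mol in free energy, the vinyl member one of -26.2 kcal/mol; the two differ by 6.7 kcal/mol, with the ethyl member the lower.

The difference, the vinyl member's reaction energy less the ethyl member's, is what a formal exchange would cost or give: the vinyl member's reaction forwards together with the ethyl member's backwards.

The shifts from electronic energy to free energy are +16.8 kcal/mol (the ethyl member) and +16.3 kcal/mol (the vinyl member); the difference reads +7.2 kcal/mol in electronic energy and +6.7 kcal/mol in free energy and so changes by 0.5 kcal/mol.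

In this class, where 329 pairs of 315 reactions are counted, a reaction energy shifts by 17.5 kcal/mol in the median, a difference by 0.5 kcal/mol (sizes only); eight in ten differences change by 1.3 kcal/mol at most; ranking is possible in electronic energy for 261 pairs: in free energy the ranking comes out the same in 231, opposite in none, too close to call in 30; this pair was itself counted.

On a further pair from this class, estimate the difference in free energy by the one in electronic energy; eight times out of ten the two lie within 1.3 kcal/mol; in 231 of the 261 ranked pairs the lower member stays the same; one reaction energy alone shifts by 17.5 kcal/mol in the median, at least double the 0.5 kcal/mol of a difference; agreement between the two settings is counted; the accuracy of the harmonic treatment is a separate matter.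

In this pair the difference changes by 0.5 kcal/mol, within the rule's 1.3 kcal/mol; the ethyl member stays the lower member, in electronic energy and in free energy.

How often such an estimate holds was counted on some computed cases of the class; for further cases it may hold less often.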